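`C=C/[CH:1]=[N+:7](\C)[CH2-:8].CO[C:9]#[C:3]C`

Bonds made and bonds broken come first: what happens at C1-C9 and C8-C3 in `C=C/[CH:1]=[N+:7](\C)[CH2-:8].CO[C:9]#[C:3]C>>C=C[C@H:1]1[N:7](C)[CH2:8][C:3](C)=[C:9]1OC`?

As drawn, from left to right, this step is a 1,3-dipolar cycloaddition of an azomethine ylide to an alkyne.

C1-C9 is a new bond, and it joins the vinyl-bearing carbon of the ylide to the methoxy-bearing carbon of the alkyne. C8-C3 is also new, and it joins the methylene end of the ylide to the methyl-bearing carbon of the alkyne. No bond is gone.

What are the two molecules on the left? The azomethine ylide `C=C/[CH:1]=[N+:7](\C)[CH2-:8]` runs through C1, N7 and C8. C1 carries a vinyl group and one hydrogen and is double-bonded to N7. N7 bears a methyl group and a formal positive charge, and C8 is a methylene end with a formal negative charge. The alkyne `CO[C:9]#[C:3]C` has the triple bond C9-C3, with a methoxy group on C9 and a methyl group on C3.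

What stands on the right? The product `C=C[C@H:1]1[N:7](C)[CH2:8][C:3](C)=[C:9]1OC` is one molecule with a five-membered ring of C1, N7, C8, C3 and C9. C1-N7 drops to a single bond, and the formal charges are gone from N7 and C8. C9-C3 is a double bond in the ring. C1 carries four different groups and is drawn as a stereocentre.

Each reaction energy is taken between the separate, relaxed molecules of the two sides; one set of geometries, optimised at B3LYP-D3(BJ)/def2-SVP, serves both levels; electronic energies in the gas phase are used throughout.

At B3LYP-D3(BJ)/def2-SVP this step's reaction energy is -83.6 kcal/mol; at ωB97M-V/def2-TZVP it is -90.4 kcal/mol; the shift is -6.8 kcal/mol.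

Over 482 counted steps of this class, the shift has its median at -3.8 kcal/mol; -5.5 kcal/mol to -1.4 kcal/mol holds eight of ten; this step is among those counted and lies under that span.

Given a further step of the class, its reaction energy at B3LYP-D3(BJ)/def2-SVP less 3.8 kcal/mol stands for the one at ωB97M-V/def2-TZVP; the margin is 2.4 kcal/mol, that span's farthest reach from its median; that margin is on the change of level alone.

For this step the rule yields -83.6 kcal/mol less 3.8 kcal/mol, that is -87.4 kcal/mol; the value computed at ωB97M-V/def2-TZVP is -90.4 kcal/mol, a gap of 3.0 kcal/mol, outside the margin.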